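Let us start with the reactant on the board, `O=[c:4]1[o:3][n:8][c:5](-[c:7]2ccc(-c3ccc(C(F)(F)F)cc3)o2)[o:6]1`. It holds a five-membered ring of three heteroatoms and two carbons. C4 carries the carbonyl oxygen and has O3 and O6 as neighbours. N8 is bound to O3 and C5, and C5 carries a furan ring through C7. That furan ring in turn bears a trifluoromethylphenyl group.

We write the whole step out as `O=[c:4]1[o:3][n:8][c:5](-[c:7]2ccc(-c3ccc(C(F)(F)F)cc3)o2)[o:6]1>>O=[C:4]=[O:3].FC(F)(F)c1ccc(-c2cc[c:7]([N:8]=[C:5]=[O:6])o2)cc1`. As drawn, from left to right, this step is a loss of carbon dioxide from a dioxazolone to an isocyanate (the Lossen type). Reading the two sides, three bonds break, C7-C5, N8-O3 and C4-O6, and one forms, C7-N8. C4, O3 and the carbonyl oxygen end up in carbon dioxide, while C5, N8 and O6 become the isocyanate group on the furan ring.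

The forecaster reasoned that N8-O3 would be a weak bond already polarised toward heterolysis, so that the step should start with ease. It reasoned that the furan oxygen could feed electron density into the forming C7-N8 bond, and that C7 should migrate readily. The forecaster thought the distant trifluoromethylphenyl group too far away to change this much. For the energy of the whole step, the forecaster reasoned that carbon dioxide and the conjugated isocyanate should both be very stable products. It argued that their release from a ring with a weak nitrogen-oxygen bond should pay well, and that the growing number of particles should help.

Now we fix our terms: the level is ωB97M-V/def2-TZVP//B3LYP-D3(BJ)/def2-SVP in the gas phase, the energies are given in electronic energy and a barrier is counted from the reactant at its lowest located minimum, unless something else is named.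

How high is the saddle point? The calculation finds a 43.6 kcal/mol barrier at ωB97M-V/def2-TZVP//B3LYP-D3(BJ)/def2-SVP in the gas phase, in electronic energy, above the reactant at its lowest located minimum. The blind forecast of 32.0 kcal/mol for the barrier in electronic energy above the reactant at its lowest located minimum at ωB97M-V/def2-TZVP//B3LYP-D3(BJ)/def2-SVP in the gas phase lies 11.6 kcal/mol under the calculated value.

Let us walk through the kinds of energy on the board. With the vibrational ground state counted, we have a 40.7 kcal/mol barrier at ωB97M-V/def2-TZVP//B3LYP-D3(BJ)/def2-SVP in the gas phase, in electronic energy with zero-point energy, above the reactant at its lowest located minimum. The enthalpy of activation is the heat content of the saddle point minus that of the reactant at constant pressure, with zero-point and thermal terms added to the electronic energy. For this kind of energy we write a 41.3 kcal/mol barrier at ωB97M-V/def2-TZVP//B3LYP-D3(BJ)/def2-SVP in the gas phase, in enthalpy, above the reactant at its lowest located minimum. Free energy brings us to a 39.5 kcal/mol barrier at ωB97M-V/def2-TZVP//B3LYP-D3(BJ)/def2-SVP in the gas phase, in free energy (harmonic, 1 atm), above the reactant at its lowest located minimum. A second treatment of the low modes gives a 39.9 kcal/mol barrier at ωB97M-V/def2-TZVP//B3LYP-D3(BJ)/def2-SVP in the gas phase, in free energy (low modes after Grimme, 1 atm), above the reactant at its lowest located minimum. Turning to the other standard state, we note a 39.5 kcal/mol barrier at ωB97M-V/def2-TZVP//B3LYP-D3(BJ)/def2-SVP in the gas phase, in free energy (harmonic, 1 M), above the reactant at its lowest located minimum. Its partner with the second treatment of the low modes is a 39.9 kcal/mol barrier at ωB97M-V/def2-TZVP//B3LYP-D3(BJ)/def2-SVP in the gas phase, in free energy (low modes after Grimme, 1 M), above the reactant at its lowest located minimum.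

Up to here every count begins at the reactant's lowest minimum. The path has its own minimum at the reactant end, and from that starting point we count a 42.9 kcal/mol barrier at ωB97M-V/def2-TZVP//B3LYP-D3(BJ)/def2-SVP in the gas phase, in electronic energy, above the minimum at the reactant end of the path.

Where does the step lead? The calculation reports a reaction energy of -40.4 kcal/mol at ωB97M-V/def2-TZVP//B3LYP-D3(BJ)/def2-SVP in the gas phase, in electronic energy, between the separate, relaxed molecules of the two sides. The blind forecast of -56.0 kcal/mol for the reaction energy in electronic energy between the separate, relaxed molecules of the two sides at ωB97M-V/def2-TZVP//B3LYP-D3(BJ)/def2-SVP in the gas phase lies 15.6 kcal/mol under the calculated value. We also note a reaction energy of -43.7 kcal/mol at ωB97M-V/def2-TZVP//B3LYP-D3(BJ)/def2-SVP in the gas phase, in electronic energy, between the minima at the two ends of the path. Next comes a reaction energy of -48.5 kcal/mol at B3LYP-D3(BJ)/def2-SVP in the gas phase, in electronic energy, between the minima at the two ends of the path.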